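`[Pd+:2]<-1<-2([c:3]3cc(Br)c(O)c4c3ccc(Cn3nnc(c3)CO)n4)(<-[P:1](CCC[P:4]1(C)C)(C)C)<-[CH:6](=[CH2:5]2)C#N`

Next to the metal, Pd2, sit a quinoline ring bonded through its carbon C3, the phosphorus atoms P1 and P4, and acrylonitrile, held side-on through C5 and C6. You asked what these neighbours do to each other, and here is the step: `[Pd+:2]<-1<-2([c:3]3cc(Br)c(O)c4c3ccc(Cn3nnc(c3)CO)n4)(<-[P:1](CCC[P:4]1(C)C)(C)C)<-[CH:6](=[CH2:5]2)C#N>>[Pd+:2]<-12<-3(<-[c:3]4(c5ccc(nc5c(c([cH]41)Br)O)Cn1cc(CO)nn1)[CH2:5][C@H:6]2C#N)<-[P:1](CCC[P:4]3(C)C)(C)C`. In the starting complex Pd2 holds bis(dimethylphosphino)propane. The source of both energies and geometries is the neural network potential OrbMol v2. Away from the metal, the quinoline carries a bromine and a hydroxy group on its benzene ring, and on its pyridine ring a methylene leads to a triazole with a hydroxymethyl group. Those outer groups keep all their bonds in both drawings. The step is an insertion of an alkene into a bond between cationic palladium and an aryl carbon. Look at the alkene: C5 is its methylene end, and C6 carries the nitrile. As drawn, C3-C5 forms, Pd2-C5 breaks and Pd2-C3 loosens, while C5-C6 drops from a double to a single bond and Pd2-C6 goes from a dative to a single bond. In the final drawing C5 links C6 to the ring, and C6 sits on Pd2. This is one step of the cycle, from a complex taken as formed. The drawing still leaves some questions for you to ask. What charge does the whole complex carry, and what stands beside it? The whole bears one positive charge overall, and no counterion was included. How does the alkene lie at the start? The alkene starts in the plane of the other ligands, so no turn from an upright form is in the barrier. Which atoms stand across the metal from each other? At the start C3 stands across Pd2 from P4, at the end C6 from P1; rearranged forms were not computed. What holds the ring to the metal at the end? At the end the ring that moved is held side-on by Pd2, through C3 and a neighbouring carbon, drawn as two arrows. Now follow the shape through the step, starting with the new bond. In the starting form C3-C5 is 2.61 Å, at the top of the barrier 2.10 Å, in the final form 1.52 Å. Next, read the bonds from the metal to the carbons that take part. In the starting form Pd2-C3 is 2.07 Å, at the top of the barrier 2.13 Å, and Pd2-C5 moves from 2.37 Å in the starting form to 2.36 Å at the top of the barrier and to 2.72 Å in the final form. Pd2-C6 goes from 2.16 Å at the top of the barrier to 2.08 Å in the final form. Then turn to the alkene itself. C6-C5 goes from 1.36 Å through 1.42 Å at the top of the barrier to 1.53 Å. The angle C3-Pd2-C6 is 105° in the starting form and 91° at the top of the barrier. Finish the geometry with the ligand atoms. Pd2-P4 runs from 2.37 Å in the starting form to 2.31 Å at the top of the barrier and to 2.25 Å in the final form, while Pd2-P1 moves from 2.31 Å in the starting form to 2.33 Å at the top of the barrier and to 2.38 Å in the final form. OrbMol v2 aims to copy ωB97M-V/def2-TZVPD; a small network trained at this level on similar steps corrected its electronic energies. With the geometry read, turn to the energy profile. Gas-phase electronic energy is meant, measured from the starting minimum. The complex needs a climb of 2.5 kcal/mol to the saddle point. The barrier belongs to one starting conformer. The step ends 29.1 kcal/mol below its start. The profile also holds a barrier of 31.6 kcal/mol for the way back. One barrier of the step, forward or back, is near the method's error.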